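`C[n:4]1[n:6][n:2][c:3](-c2ccccc2-c2ccccc2)[n:1]1>>C[N-:4][N+:1]#[C:3]c1ccccc1-c1ccccc1.[N:6]#[N:2]`

`CCOc1ccccc1-[c:3]1[n:2][n:6][n:4](C)[n:1]1>>CCOc1ccccc1[C:3]#[N+:1][N-:4]C.[N:2]#[N:6]`

The pair shown is made of two reactions of a single class: from left to right as drawn, a loss of dinitrogen from a 2-substituted tetrazole to a nitrile imine each time.

The single change between the two structures is one group: a phenyl group in the phenyl member, an ethoxy group, bonded through its oxygen, in the ethoxy member. On the left-hand side of each reaction stands one molecule, a five-membered ring of four nitrogen atoms and one carbon atom, joined in the sequence C3, N2, N6, N4, N1 and back to C3. N4 carries a methyl group, and C3 carries a benzene ring. On the right-hand side stand two molecules. One is dinitrogen, made up of N6 and N2. The other is an open chain in which C3 is triply bonded to N1 and N1 is bonded to N4, with a formal positive charge on N1 and a formal negative charge on N4. In both members C3-N2 breaks and N4-N6 breaks, and the five-membered ring is gone. C3-N1 rises to a triple bond, and N6-N2 rises to a triple bond. The right-hand side holds no bond between atoms that are unconnected on the left. On both sides the changed group stands on the benzene ring bonded to C3, at the ring carbon neighbouring the point of attachment. It stands neither on an atom whose bonds change nor next to one, but further off.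

What is compared throughout is the electronic reaction energy in the gas phase; for both members the reaction energy is taken between the separate, relaxed molecules of the two sides, right-hand side less left-hand side; the structures of reactants and products were optimised once, at B3LYP-D3(BJ)/def2-SVP, and both levels use them; lower means more negative or less positive, and a lower member is named only where the two differ by more than 1.0 kcal/mol.

The reaction energies at M06-2X/def2-TZVP are 20.6 kcal/mol (the phenyl member) and 21.9 kcal/mol (the ethoxy member), so that the phenyl member lies 1.3 kcal/mol lower.

At ωB97M-V/def2-TZVP the phenyl member shows a reaction energy of 24.5 kcal/mol, the ethoxy member one of 25.0 kcal/mol; neither is named as the lower, since 0.5 kcal/mol is too close to call.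

The difference, the ethoxy member's reaction energy less the phenyl member's, is itself a reaction energy: that of a formal exchange, the ethoxy member's reaction run forwards and the phenyl member's run backwards.

Putting ωB97M-V/def2-TZVP in place of M06-2X/def2-TZVP shifts the phenyl member's reaction energy by +3.9 kcal/mol and the ethoxy member's by +3.1 kcal/mol; the difference reads +1.3 kcal/mol at M06-2X/def2-TZVP and +0.5 kcal/mol at ωB97M-V/def2-TZVP and so changes by 0.8 kcal/mol.

For 46 pairs from 46 reactions of the class, 0.2 kcal/mol is the median size of a difference's change, 3.4 kcal/mol that of a reaction energy's shift; in eight pairs out of ten the change is 0.8 kcal/mol or less; 28 pairs can be ranked at M06-2X/def2-TZVP, and at ωB97M-V/def2-TZVP the ranking is unchanged in 24, reversed in none and lost, as too close, in 4; that count includes this pair.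

On a further pair from this class, carry the difference at M06-2X/def2-TZVP over unchanged; eight times out of ten the difference at ωB97M-V/def2-TZVP lies within 0.8 kcal/mol of that; in 24 of the 28 ranked pairs the lower member stays the same; single reaction energies are shifted at least twice as much, 3.4 kcal/mol against 0.2 kcal/mol in the median; agreement between the two settings is counted; the accuracy of either level is a separate matter.

Held against that rule, this pair's difference changes by 0.8 kcal/mol, within the rule's 0.8 kcal/mol; and a ranking is possible at M06-2X/def2-TZVP (the phenyl member lower) but not at ωB97M-V/def2-TZVP.

How often such an estimate holds was counted on some computed cases of the class; for further cases it may hold less often.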